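Notes to self on one step. The benzene ring carries two neighbouring substituents, an isobutyl group and a five-membered heterocycle with a carbonyl group in it, and the step as drawn is `CC(C)Cc1cccc[c:2]1-[c:7]1[n:6][o:3][c:1](=O)[o:4]1>>CC(C)Cc1cccc[c:2]1[N:6]=[C:7]=[O:4].O=[C:1]=[O:3]`. The step drawn here, read from left to right, is a loss of carbon dioxide from a dioxazolone to an isocyanate (the Lossen type).

The left side is one molecule, the dioxazolone. C2 is the benzene carbon that bears the heterocycle, through C2-C7, and the benzene carbon next to C2 bears the isobutyl group by its methylene end. C7 has no hydrogen: its partners are C2, N6 and O4. Round the heterocycle the atoms stand in the order C7, N6, O3, C1, O4, with O4 bonded back to C7. C1 is the carbonyl carbon, between O3 and O4, and its exocyclic oxygen has no label. N6 has O3 and C7 as its partners and carries no substituent.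

The right side is two molecules. One is the isocyanate, where C2 is bonded to N6 and the chain N6, C7, O4 is drawn with two double bonds. The other is carbon dioxide, built from C1, O3 and the unlabelled oxygen.

C2-N6 is the one new bond. Three bonds are gone: C2-C7, N6-O3 and C1-O4. C2 passes from C7 to N6. C7-O4 rises to a double bond, and O3-C1 rises to a double bond.

By reaction energy is meant the difference between the separate, relaxed molecules of the two sides; the energies are electronic, in the gas phase; both levels are run on one set of geometries, from B3LYP-D3(BJ)/def2-SVP. This step's reaction energy is -42.4 kcal/mol at B3LYP-D3(BJ)/def2-SVP and -46.5 kcal/mol at B3LYP-D3(BJ)/def2-TZVP; the shift is -4.1 kcal/mol. For this class (256 counted steps), the median shift is -3.9 kcal/mol, with eight of ten between -4.5 kcal/mol and -3.5 kcal/mol; among those counted, this step lies inside that span. As to a further step of the class, take 3.9 kcal/mol off the value at B3LYP-D3(BJ)/def2-SVP, and the result estimates its reaction energy at B3LYP-D3(BJ)/def2-TZVP, give or take 0.6 kcal/mol, that span's farthest reach from its median; the margin is on the shift between the two levels alone, not on how accurate either level is. For this step the rule yields -42.4 kcal/mol less 3.9 kcal/mol, that is -46.3 kcal/mol; the calculation at B3LYP-D3(BJ)/def2-TZVP has -46.5 kcal/mol; the difference, 0.2 kcal/mol, is inside the margin.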